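The groups at the reacting atoms can be read straight off the drawing, `FC(F)(F)[C:9]#[N+:4][S-:5].N#CC[N:7]=[CH2:8]>>N#CC[N:7]1[S:5][N:4]=[C:9](C(F)(F)F)[CH2:8]1`: the nitrile sulfide has a trifluoromethyl group on C9, and the imine has a cyanomethyl group on N7 and two hydrogens on C8. The step drawn here, read from left to right, is a 1,3-dipolar cycloaddition of a nitrile sulfide to an imine. This way round is one of two ways in which these two partners could add; calculation alone does not settle which way such partners take in an experiment.

On the left stand two separate molecules. In `FC(F)(F)[C:9]#[N+:4][S-:5]`, C9 is triple-bonded to N4, and N4 is bonded to S5, the end atom of the chain; N4 bears the formal plus charge and S5 the formal minus. In `[CH2:8]=[N:7]CC#N`, N7 and C8 share a double bond, and the cyano group sits one carbon away from N7. On the right stands one molecule, `N#CC[N:7]1[CH2:8][C:9](C(F)(F)F)=[N:4][S:5]1`, with a five-membered ring of C9, N4, S5, N7 and C8 and no formal charges. Two bonds form: C9-C8 joins the carbon of the nitrile sulfide to the methylene end of the imine, and S5-N7 joins sulfur to the imine nitrogen. C8-N7 drops to a single bond. C9-N4, triple on the left, is a double bond on the right. In the product, N7 holds three single bonds, to S5, C8 and the carbon of the cyanomethyl group, and S5 sits between N4 and N7.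

Only the level of the energy changes: the geometries are those of B3LYP-D3(BJ)/def2-SVP; the comparison is of electronic energies in the gas phase; a reaction energy is the difference between the separate, relaxed molecules of the two sides. This step's reaction energy reads -43.6 kcal/mol at M06-2X/def2-TZVP and -48.2 kcal/mol at ωB97M-V/def2-TZVP: the reaction energy shifts by -4.6 kcal/mol. Among the 69 steps counted for this class, the same change of level shifts the reaction energy by -4.5 kcal/mol in the median, by -5.3 kcal/mol to -3.7 kcal/mol in eight of ten; this step, not one of those counted, lies inside that span. For a further step of this class, take 4.5 kcal/mol off its reaction energy at M06-2X/def2-TZVP to estimate the one at ωB97M-V/def2-TZVP, with a margin of 0.8 kcal/mol, as far as that span reaches from the median; such a margin covers the move from one level to the other and says nothing of the error left at the second. This step by the rule: -43.6 kcal/mol less 4.5 kcal/mol comes to -48.1 kcal/mol; at ωB97M-V/def2-TZVP the calculation gives -48.2 kcal/mol, a gap of 0.1 kcal/mol, inside the margin.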